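Question: how high is the barrier of the step `N#CC[N:4]=[N+:8]=[N-:7].CC(C)[C:3]1=[CH:1]CCC1>>CC(C)[C@@:3]12CCC[C@@H:1]1[N:4](CC#N)[N:8]=[N:7]2`, and what does its transition state look like?

The forecaster pictured an azide meeting a cyclic alkene with three substituents, and it judged such a partner to be sluggish on the way to a quaternary centre at C3. The step drawn here, read from left to right, is a 1,3-dipolar cycloaddition of an azide to an alkene. Partner A is `N#CC[N:4]=[N+:8]=[N-:7]`, which bears N4, N7 and N8, and partner B is `CC(C)[C:3]1=[CH:1]CCC1`, which bears C1 and C3.

The structures fix the bookkeeping. N4 carries the cyanomethyl group, N8 is the middle nitrogen with the formal positive charge, and N7 is the end nitrogen with the formal negative charge. C1 bears one hydrogen, while C3 bears the isopropyl group, and both stand in a carbon ring of five atoms. Two bonds form, N4-C1 and N7-C3. C1-C3 drops to a single bond, and N4-N8 drops to a single bond. The new ring holds five atoms, namely N4, N8, N7, C3 and C1, and it is fused to the carbon ring along C1-C3.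

The forecaster reasoned that the cyano group should pull electron density away from N4. It reasoned that this should lower the highest occupied orbital of the azide. The forecaster concluded that the reaction should then lean on the occupied orbital of the alkene and the empty orbital of the azide. The alkene with its isopropyl group was expected to help that mode. It judged that the quaternary centre would still weigh on the barrier.

For the geometry, the forecaster reasoned that the isopropyl group and the ring on C3 should keep N7-C3 the longer of the two forming bonds. It reasoned that N4-C1 should form more fully. The forecaster expected both bonds to stay distant from their product lengths and the alkene to be only partly pyramidalized. It concluded that the transition state would be central.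

Now the energies. Unless the sentence names something else, read every energy as electronic energy at ωB97M-V/def2-TZVP on geometries from B3LYP-D3(BJ)/def2-SVP in the gas phase and every barrier as measured from the complex of the two partners. Along the way from the complex to the product, the path runs in one stage.

What does it cost to bring the two partners into the shape of the saddle point, and what do they get back from each other? The 20.7 kcal/mol of electronic energy to distort partner A, the 8.3 kcal/mol of electronic energy to distort partner B and the electronic interaction energy of -18.6 kcal/mol between them add up to the barrier of 10.4 kcal/mol in electronic energy above the separated molecules at B3LYP-D3(BJ)/def2-SVP in the gas phase.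

How high is the climb from the complex? The calculation arrives at a barrier of 21.1 kcal/mol above the complex of the two partners, in electronic energy at ωB97M-V/def2-TZVP//B3LYP-D3(BJ)/def2-SVP in the gas phase. The blind forecast of 19.0 kcal/mol for the barrier in electronic energy above the complex of the two partners at ωB97M-V/def2-TZVP//B3LYP-D3(BJ)/def2-SVP in the gas phase lies 2.1 kcal/mol under the calculated value. Beyond the saddle point comes a reaction energy that comes to -32.7 kcal/mol between the minima at the two ends of the path, in electronic energy at ωB97M-V/def2-TZVP//B3LYP-D3(BJ)/def2-SVP in the gas phase.

How far apart are the reacting atoms at the saddle point? The optimised structure has N4-C1 measuring 2.24 Å at the transition state. The forecast of 2.12 Å for N4-C1 is 0.12 Å shorter than the calculated value and counts as a hit. The second new bond appears as N7-C3 measuring 2.19 Å. The forecast of 2.30 Å for N7-C3 is 0.11 Å longer than the calculated value and counts as a hit. For comparison, the product end has N4-C1 measuring 1.46 Å at the product end of the path and N7-C3 measuring 1.49 Å.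

The electronic side of the step comes next. By bond order is meant the Wiberg bond order in the IAO basis, by charge the IAO charge, at B3LYP-D3(BJ)/def2-SVP. The calculation assigns N4 a charge of -0.29 e on N4 at the reactant end of the path and a charge of -0.24 e on N4 at the transition state. Its new partner C1 carries a charge of -0.17 e on C1 at the reactant end of the path and a charge of -0.10 e on C1 at the transition state.

How far have the bonds come? The new bonds stand at a bond order of 0.27 for N4-C1 and a bond order of 0.32 for N7-C3. The bonds of the two partners show a bond order of 1.39 for N4-N8, a bond order of 1.51 for C1-C3 and a bond order of 2.11 for N8-N7. Taken as a pair, the new bonds have a synchronicity of 0.92 at the transition state. N4-C1 stands at 28% of its change in bond order at the transition state, and N7-C3 stands at 33% of its change in bond order. The two forming bonds have made 31% of their change in bond order on average.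

On the position of the saddle point along the path, the blind forecast that the transition state would be central does not hold: the transition state is early.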